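How do the bonds change in the step `C1CC1[NH2+:4][BH3-:1].Brc1ccc([N:8]=[CH2:3])cc1>>C1CC1[NH:4][BH2:1].Brc1ccc([NH:8][CH3:3])cc1`, and how high is its barrier?

N4 bears a cyclopropyl ring and two hydrogens, one of them H4, and has a formal positive charge. Its neighbour B1 bears three hydrogens, one of them H1, and has a formal negative charge. On the other side, C3 is a methylene end, double-bonded to N8, and N8 bears a benzene ring with a bromine atom para to it. As drawn, from left to right, this step is a transfer of two hydrogens from an amine borane to an imine. Partner A is `[BH3-:1][NH2+:4]C1CC1`, which bears H1, B1, N4 and H4, and partner B is `[CH2:3]=[N:8]c1ccc(Br)cc1`, which bears C3 and N8.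

Two bonds form, H4-N8 and H1-C3, and two break, H4-N4 and B1-H1, while C3-N8 drops to a single bond. Do these changes run through an intermediate, and where does the transition state lie between the two sides?

The path runs in one stage. The saddle point has a single imaginary frequency of 743i cm-1, and its optimised structure has lengths of 1.48 Å for H4-N8 and 1.37 Å for H1-C3 and 1.15 Å for H4-N4 and 1.40 Å for B1-H1 at the transition state. The two bonds that break start out with H4-N4 measuring 1.04 Å at the reactant end of the path and B1-H1 measuring 1.23 Å. The two that form end up with H4-N8 measuring 1.01 Å at the product end of the path and H1-C3 measuring 1.11 Å.

How far has each bond come? Charges are IAO charges and bond orders are Wiberg bond orders in the IAO basis, at B3LYP-D3(BJ)/def2-SVP. On the boron side, B1-H1 stands at 50% of its change in bond order at the transition state, and H1-C3 stands at 48% of its change in bond order. On the nitrogen side, H4-N4 stands at 26% of its change in bond order, and H4-N8 stands at 25% of its change in bond order. Across the four, the four forming and breaking bonds have made 38% of their change in bond order on average, and the transition state is early. Which of the two hydrogens stands further along? At the transition state, H1-C3 is further along than H4-N8, and B1-H1 is further along than H4-N4 at the transition state.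

Which partner gives up charge? Among the frontier orbitals, the gap from the HOMO of partner A to the LUMO of partner B at B3LYP-D3(BJ)/def2-SVP, 5.8 eV, is smaller than the gap from the HOMO of partner B to the LUMO of partner A at B3LYP-D3(BJ)/def2-SVP, 7.0 eV. At the saddle point, partner A has given up 0.26 e of charge at the transition state, and partner B has taken up 0.26 e of charge at the transition state.

How high is the barrier, and where does the step end? The setting, unless another is named: electronic energy, ωB97M-V/def2-TZVP//B3LYP-D3(BJ)/def2-SVP, the gas phase, with a barrier measured from the separated molecules. The calculation finds a barrier that comes to 8.2 kcal/mol above the separated molecules, in electronic energy at ωB97M-V/def2-TZVP//B3LYP-D3(BJ)/def2-SVP in the gas phase. The computed step closes with a reaction energy that comes to -34.0 kcal/mol between the separate, relaxed molecules of the two sides, in electronic energy at ωB97M-V/def2-TZVP//B3LYP-D3(BJ)/def2-SVP in the gas phase.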